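Here is the problem as it is set. We are given `C[C:4](C)(C)/[O+:5]=[N:8]\[NH:9][O-:6]>>C[C:4](C)(C)[O:6][NH:9][N:8]=[O:5]`, a single step in which one molecule gives one molecule. What are the barrier and the reaction energy of this step? For the convention, energies are given in electronic energy at B3LYP-D3/TZVP in the gas phase, unless something else is named, and a barrier is counted from the reactant as the data set optimised it on its own. The RGD1 data set gives the energies, at B3LYP-D3/TZVP; ours, on the set's geometries, are the bond orders and charges, at B3LYP-D3(BJ)/def2-SVP; the set assigned the saddle point to this reaction with a trained classifier, and it reports no path followed from it at a DFT level.

Let us read the structures. In the reactant `C[C:4](C)(C)/[O+:5]=[N:8]\[NH:9][O-:6]` the tert-butyl carbon C4 is bonded to the positively charged oxygen O5, which is drawn with a double bond to N8. N8 is bonded to N9, and N9 carries a hydrogen and the negatively charged oxygen O6. In the product `C[C:4](C)(C)[O:6][NH:9][N:8]=[O:5]` the tert-butyl group sits on O6, and both formal charges are gone. So two bonds must change as drawn: C4-O6 forms and C4-O5 breaks. The atoms C4, O5, N8, N9 and O6 make up a ring of five atoms at the transition state, with the carbon bridging the two oxygens.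

What kind of transition state should we picture? The forecaster reasoned that a tertiary carbon with three methyl groups tolerates positive charge. It would therefore expect both carbon-oxygen contacts to be stretched and largely electrostatic, with the carbon flattened between them. The forecaster thought the breaking bond should be weak, since the departing oxygen is formally cationic, and it expected the oxide to act as a strong internal nucleophile. The forecaster judged that the breaking contact should be the slightly shorter of the two. From the ease of releasing a tertiary carbon and the pull of the oxide, the forecaster expected a barrier of middling height.

Now the geometry of the saddle point, where the calculation gives C4-O6 at 2.45 Å and C4-O5 at 2.44 Å at the transition state. On the forming bond: the forecast of 2.25 Å for C4-O6 was 0.20 Å too short. On the breaking bond: the forecast of 2.15 Å for C4-O5 was 0.29 Å too short.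

How much bonding is there at these distances? A word on definitions: the bond orders are of Wiberg's kind, in the IAO basis and the charges are IAO charges, at B3LYP-D3(BJ)/def2-SVP on the data set's geometries. The calculation gives C4-O6 with a bond order of 0.24 at the transition state and C4-O5 with a bond order of 0.25. On how far each has come: C4-O6 stands at 26% of its change in bond order, and C4-O5 stands at 72% of its change in bond order. The backbone takes part as well, and we find N9-O6 with a bond order of 1.19 and N8-O5 with a bond order of 1.41. Where does the charge sit? The calculation puts a charge of 0.28 e on C4, flanked by a charge of -0.50 e on O6 and a charge of -0.41 e on O5.

With the bridging picture on the board, we come to the question of height. The calculation gives a 41.1 kcal/mol barrier in electronic energy at B3LYP-D3/TZVP in the gas phase (above the reactant as the data set optimised it on its own). On the barrier: the blind forecast of 24.0 kcal/mol for the barrier in electronic energy at B3LYP-D3/TZVP in the gas phase (above the reactant as the data set optimised it on its own) was 17.1 kcal/mol too low.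

What remains is the balance between the two sides. For that the calculation gives a -0.1 kcal/mol reaction energy in electronic energy at B3LYP-D3/TZVP in the gas phase (between the molecules of the two sides, each as the data set optimised it on its own). For the way back it gives a reverse barrier in electronic energy at B3LYP-D3/TZVP in the gas phase (above the product as the data set optimised it on its own) that comes to 41.2 kcal/mol.

Answer: a barrier of 41.1 kcal/mol in electronic energy at B3LYP-D3/TZVP in the gas phase (above the reactant as the data set optimised it on its own); a reaction energy of -0.1 kcal/mol in electronic energy at B3LYP-D3/TZVP in the gas phase (between the molecules of the two sides, each as the data set optimised it on its own).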